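`c1(-c2nc(N[C@@H]3CNCC3)c3c(cccc3)n2)c([c:2]cc(C(C)C)c1)OC[CH:3]=[CH2:9]`

We have two bonds to deal with on this board, C3-C2 and C9-C3. Here is the step: `c1(-c2nc(N[C@@H]3CNCC3)c3c(cccc3)n2)c([c:2]cc(C(C)C)c1)OC[CH:3]=[CH2:9]>>CC(C)c1cc(c2[c:2](c1)[C@@H:3](CO2)[CH2:9])-c1nc2c(c(n1)N[C@H]1CCNC1)cccc2`. The drawing shows a five-membered ring closure by an aryl radical on an allyl group. C3-C2 forms, and C9-C3 falls to a single bond; no bond is drawn as breaking.

Let us see what sits on these atoms. C2 is the radical carbon of the aryl ring, and right beside it stands the ring carbon that bears the ether oxygen. That oxygen carries a methylene group, and the methylene group carries C3. C3 is the inner carbon of the allyl double bond, and C9 is its terminal methylene carbon. In the product, C3 belongs to the new ring and C9 sits outside that ring as a methylene radical. The aryl ring also holds an isopropyl group and a quinazoline ring system, and neither stands on a reacting atom.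

So we have some questions for the calculation. How long is the new bond at the saddle point? What does the double bond look like there? Let us take the double bond in the drawn reactant as our reference: the allyl group has a C9-C3 separation of 1.32 Å at the reactant end. We put both bonds side by side in the next picture and find C3-C2 of length 2.31 Å in the transition state and C9-C3 measuring 1.34 Å at the saddle point. The third picture has C3-C2 at 1.52 Å at the path's product end and C9-C3 measuring 1.48 Å at the end of the path.

Now the energies. For these, gas-phase free energy (low modes after Grimme, 298 K, 1 atm) is meant, measured from the minimum at the start of the path. Behind the energies and geometries stands the neural network potential OrbMol v2. How high is the climb to the transition state, and where does the step finish? The computation finds a barrier of 2.3 kcal/mol. For the closure as a whole we have a reaction energy of -34.5 kcal/mol, from start to end of the path. A single initial conformer lies behind the barrier. The potential imitates ωB97M-V/def2-TZVPD.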